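`C[C:7]1(C)[C:5](=O)[CH:6]=[C:4]1C1OCCO1`

Start with the four-membered ring. C7 carries two methyl groups and is bonded to the carbonyl carbon C5 and to C4. C4 carries the dioxolane ring through its acetal carbon and is double-bonded to C6, the one ring carbon with a hydrogen. The step as drawn is `C[C:7]1(C)[C:5](=O)[CH:6]=[C:4]1C1OCCO1>>C[C:7](C)=[C:4](C1OCCO1)[CH:6]=[C:5]=O`. Reading across, C5-C7 breaks, C5-C6 rises to a double bond, C4-C7 rises to a double bond, and C6-C4 drops to a single bond.

As drawn, from left to right, this step is an electrocyclic ring opening of a cyclobutenone to a vinylketene.

From the structures, one would expect a ketone giving way to a ketene to cost energy. Opening the small ring should pay some of that back. The forecaster reasoned that the two methyl groups on C7 would weaken the breaking bond. It reasoned that the methyl groups and the opened ring would put the barrier below that of an unsubstituted cyclobutenone. The product should gain from the new alkene and from conjugation with the ketene. The forecaster concluded that the ketene cost and the ring gain would roughly cancel, leaving the product slightly above the reactant.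

So how high is the climb? Unless something else is named, an energy here is an electronic energy at ωB97M-V/def2-TZVP on geometries from B3LYP-D3(BJ)/def2-SVP in the gas phase, and a barrier is counted from the reactant at its lowest located minimum. For the saddle point, the calculation has a barrier in electronic energy above the reactant at its lowest located minimum at ωB97M-V/def2-TZVP//B3LYP-D3(BJ)/def2-SVP in the gas phase that comes to 31.8 kcal/mol. The blind forecast of 28.0 kcal/mol for the barrier in electronic energy above the reactant at its lowest located minimum at ωB97M-V/def2-TZVP//B3LYP-D3(BJ)/def2-SVP in the gas phase came out 3.8 kcal/mol too low.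

A synthetic chemist may quote that same saddle point in several ways. The next entry is a barrier in electronic energy with zero-point energy above the reactant at its lowest located minimum at ωB97M-V/def2-TZVP//B3LYP-D3(BJ)/def2-SVP in the gas phase that comes to 30.2 kcal/mol. Going from electronic energy to electronic energy with zero-point energy at B3LYP-D3(BJ)/def2-SVP in the gas phase lowers the barrier, counted from the reactant at its lowest located minimum, by 1.6 kcal/mol.

The enthalpy of activation is the heat content of the saddle point minus that of the reactant, with vibrational and thermal motion counted in. Here we have a barrier in enthalpy above the reactant at its lowest located minimum at ωB97M-V/def2-TZVP//B3LYP-D3(BJ)/def2-SVP in the gas phase that comes to 30.1 kcal/mol. Going from electronic energy to enthalpy at B3LYP-D3(BJ)/def2-SVP in the gas phase lowers the barrier, counted from the reactant at its lowest located minimum, by 1.7 kcal/mol.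

Many of us plan with the next figure. The calculation arrives at a barrier in free energy (harmonic, 1 atm) above the reactant at its lowest located minimum at ωB97M-V/def2-TZVP//B3LYP-D3(BJ)/def2-SVP in the gas phase that comes to 30.5 kcal/mol. Going from electronic energy to free energy (harmonic, 1 atm) at B3LYP-D3(BJ)/def2-SVP in the gas phase lowers the barrier, counted from the reactant at its lowest located minimum, by 1.3 kcal/mol. Another handling of the soft vibrations leaves a barrier in free energy (low modes after Grimme, 1 atm) above the reactant at its lowest located minimum at ωB97M-V/def2-TZVP//B3LYP-D3(BJ)/def2-SVP in the gas phase that comes to 30.3 kcal/mol. Changing the standard state brings a barrier in free energy (harmonic, 1 M) above the reactant at its lowest located minimum at ωB97M-V/def2-TZVP//B3LYP-D3(BJ)/def2-SVP in the gas phase that comes to 30.5 kcal/mol. With both changes, the entry is a barrier in free energy (low modes after Grimme, 1 M) above the reactant at its lowest located minimum at ωB97M-V/def2-TZVP//B3LYP-D3(BJ)/def2-SVP in the gas phase that comes to 30.3 kcal/mol.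

Now hold the structures still and change the method. Keeping the structures of the saddle point and of the minima on both sides as B3LYP-D3(BJ)/def2-SVP gave them, the barrier in electronic energy above the reactant at its lowest located minimum in the gas phase is 27.8 kcal/mol at B3LYP-D3(BJ)/def2-SVP, 26.9 kcal/mol at B3LYP-D3(BJ)/def2-TZVP, 32.3 kcal/mol at ωB97X-D/def2-TZVP and 31.8 kcal/mol at ωB97M-V/def2-TZVP. Within one functional, in electronic energy in the gas phase, the change from B3LYP-D3(BJ)/def2-SVP to B3LYP-D3(BJ)/def2-TZVP//B3LYP-D3(BJ)/def2-SVP moves the barrier, counted from the reactant at its lowest located minimum, by 0.9 kcal/mol, which counts as about the same. Across functionals, in electronic energy in the gas phase, the change from B3LYP-D3(BJ)/def2-SVP to ωB97X-D/def2-TZVP//B3LYP-D3(BJ)/def2-SVP raises the barrier, counted from the reactant at its lowest located minimum, by 4.4 kcal/mol.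

Where does the step lead? The path ends with a reaction energy of 0.5 kcal/mol in electronic energy between the minima at the two ends of the path at ωB97M-V/def2-TZVP//B3LYP-D3(BJ)/def2-SVP in the gas phase. The geometry method gives a reaction energy of -2.1 kcal/mol in electronic energy between the minima at the two ends of the path at B3LYP-D3(BJ)/def2-SVP in the gas phase. The relaxed molecules show a reaction energy of -1.7 kcal/mol in electronic energy between the separate, relaxed molecules of the two sides at ωB97M-V/def2-TZVP//B3LYP-D3(BJ)/def2-SVP in the gas phase. The blind forecast of 3.0 kcal/mol for the reaction energy in electronic energy between the separate, relaxed molecules of the two sides at ωB97M-V/def2-TZVP//B3LYP-D3(BJ)/def2-SVP in the gas phase came out 4.7 kcal/mol too high.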